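The step joins `CS[c:4]1[cH:8][cH:1][cH:9]o1` and `C/[CH:5]=[CH:7]\C#N` to give the bridged adduct `CS[C@:4]12[CH:8]=[CH:1][C@H:9](O1)[C@H:7](C#N)[C@@H:5]2C`. In the five-membered ring, C4 carries the methylthio group and lies next to the ring oxygen; C9, on the other side of that oxygen, carries only hydrogen. In the alkene, C5 bears a methyl group and C7 the cyano group, the two on the same side of the double bond. Two bonds form, C4-C5 and C9-C7. The substituted carbons C4 and C5 become neighbours in the adduct. The reacting atoms make up a ring of six at the saddle point, in the exo arrangement.

The forecaster reasoned that the methylthio group would help the ring carbons to engage the cyano-bearing alkene. It reasoned that pairing C4 with the methyl-bearing C5 would leave the largest orbital coefficients unmatched. The forecaster thought that the approach of two substituted carbons and the cis methyl group should slow the addition. A barrier above that of a plain addition of this ring type was therefore expected. For the reaction energy, the forecaster argued that the stabilisation of the five-membered ring would be spent and that the bicyclic product should be costly to build, so that the energy released was expected to be limited.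

On conventions, barriers are counted from the separated molecules; unless something else is named they are given in electronic energy, in the gas phase, at ωB97M-V/def2-TZVP//B3LYP-D3(BJ)/def2-SVP. For this saddle point the calculation gives a barrier in electronic energy above the separated molecules at ωB97M-V/def2-TZVP//B3LYP-D3(BJ)/def2-SVP in the gas phase that comes to 24.5 kcal/mol. The blind forecast of 26.0 kcal/mol for the barrier in electronic energy above the separated molecules at ωB97M-V/def2-TZVP//B3LYP-D3(BJ)/def2-SVP in the gas phase lies 1.5 kcal/mol over the calculated value and counts as a hit. Across the whole step the computed structures yield a reaction energy of -11.8 kcal/mol in electronic energy between the separate, relaxed molecules of the two sides at ωB97M-V/def2-TZVP//B3LYP-D3(BJ)/def2-SVP in the gas phase. As to the energy of reaction, the blind forecast of -8.0 kcal/mol for the reaction energy in electronic energy between the separate, relaxed molecules of the two sides at ωB97M-V/def2-TZVP//B3LYP-D3(BJ)/def2-SVP in the gas phase lies 3.8 kcal/mol over the calculated value.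

The starting point of the count is the next thing to vary. The two partners form a complex, and the same saddle point then shows a barrier in electronic energy above the complex of the two partners at ωB97M-V/def2-TZVP//B3LYP-D3(BJ)/def2-SVP in the gas phase that comes to 30.6 kcal/mol. At the level of the geometries, counted from the complex of the two partners the barrier in electronic energy at B3LYP-D3(BJ)/def2-SVP in the gas phase is 8.1 kcal/mol higher than counted from the separated molecules. One caution: in a basis of this size each partner borrows the other's basis functions once the two are close, which lowers the complex and the transition state by a few kcal/mol against the separated molecules (basis-set superposition).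

There remains the level of theory: with the saddle point and the minima on both sides kept as optimised at B3LYP-D3(BJ)/def2-SVP, the barrier in electronic energy above the separated molecules in the gas phase comes to 20.9 kcal/mol at B3LYP-D3(BJ)/def2-SVP, 21.3 kcal/mol at M06-2X/6-31G(d), 20.9 kcal/mol at PBE0-D3(BJ)/def2-TZVP, 27.5 kcal/mol at ωB97X-D/def2-TZVP and 24.5 kcal/mol at ωB97M-V/def2-TZVP. Against the level of the geometry itself, going from B3LYP-D3(BJ)/def2-SVP to M06-2X/6-31G(d)//B3LYP-D3(BJ)/def2-SVP, in electronic energy in the gas phase, moves the barrier, counted from the separated molecules, by 0.4 kcal/mol, which counts as about the same. Likewise, going from B3LYP-D3(BJ)/def2-SVP to PBE0-D3(BJ)/def2-TZVP//B3LYP-D3(BJ)/def2-SVP, in electronic energy in the gas phase, moves the barrier, counted from the separated molecules, by 0.0 kcal/mol, which counts as about the same. Finally, going from B3LYP-D3(BJ)/def2-SVP to ωB97X-D/def2-TZVP//B3LYP-D3(BJ)/def2-SVP, in electronic energy in the gas phase, raises the barrier, counted from the separated molecules, by 6.5 kcal/mol.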